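`C1([CH2:9][N:1]2[C@@H:7]([CH2:8][O:2][C@H:5]([CH2:6]2)[O:4]C[C@@]23C[C@@H]4[C@@H](CC[C@H]4[C@]4(C[C@@H]2C=C(C(C)C)[C@@]34C(O)=O)C=O)C)[CH3:3])CC1`

A methyl group on C7, a cyclopropylmethyl group on N1 and the ether oxygen O4 on C5 sit directly on the moving ring of `C1([CH2:9][N:1]2[C@@H:7]([CH2:8][O:2][C@H:5]([CH2:6]2)[O:4]C[C@@]23C[C@@H]4[C@@H](CC[C@H]4[C@]4(C[C@@H]2C=C(C(C)C)[C@@]34C(O)=O)C=O)C)[CH3:3])CC1`. No bond forms or breaks: this is a morpholine ring moving out of its chair. The ring runs C5-C6-N1-C7-C8-O2 and closes through a bond from O2 back to C5, which makes C5 an acetal carbon bearing both O2 and O4. Behind both energies and geometries stands OrbMol v2, which is a neural network potential. C6 and C8 are plain methylene carbons, and N1 is a tertiary amine nitrogen whose methylene C9 leads out to the cyclopropyl ring. Beyond O4, a further methylene ties the ring to a fused carbocyclic core that carries an aldehyde, a carboxylic acid, an isopropyl group on an alkene and a methyl group on a cyclopentane ring. The motion itself lives in the torsions about the ring bonds, and the core travels with it as a tethered load on C5.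

The drawing leaves several matters open. Which of the groups on C5, N1 and C7 stand axial at the start? Must a chair with an axial group be the lower chair of the ring? What shape does the ring reach at the end of the step? What happens to the pucker and to the geometry at N1 on the way? What does the step cost?

O4 on C5 is axial, C9 on N1 is equatorial and C3 on C7 is axial in the starting chair. A chair with an axial group need not be the lower of the ring's two chairs. The two minima are a chair and a twist-boat. The potential approximates ωB97M-V/def2-TZVPD. The total pucker of the ring goes from 0.56 Å in the chair to 0.56 Å at the top and to 0.75 Å in the twist-boat. The sum of the three bond angles at N1 reads 342° at the top, against about 340° in the chair and about 345° in the twist-boat. With the shape settled at these points, the energies follow. Gas-phase electronic energy is meant, measured from the starting minimum, save where noted. The step from the chair to the top carries a barrier of 11.0 kcal/mol in electronic energy. The barrier is that of one starting conformer. The thermal treatment of the same top gives 10.8 kcal/mol as the free energy of activation at 298 K (low modes treated after Grimme). The second minimum sits 7.1 kcal/mol above the first in electronic energy. The free energy of the step at 298 K comes to 6.3 kcal/mol. The path also carries a barrier of 3.9 kcal/mol in electronic energy for the way back. This is the first leg of a ring inversion; the way on to the other chair was not computed.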